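In the reaction as drawn, `COC(=O)[CH-:1][S@@+:5](C)[CH2:6][C:3](C(F)(F)C(F)(F)F)=[CH2:9]>>COC(=O)[C@H:1]([CH2:9][C:3](C(F)(F)C(F)(F)F)=[CH2:6])[S:5]C`, C1 carries the ester group and a formal negative charge. It is bonded to S5, which carries a formal positive charge and a methyl group. S5 is also bonded to C6, a methylene carbon attached to C3, and C3 bears the pentafluoroethyl group and a double bond to the methylene end C9. Reading across the arrow, C1-C9 forms and C6-S5 breaks, while C3-C6 rises to a double bond and C9-C3 drops to a single bond. As drawn, from left to right, this step is a [2,3]-sigmatropic rearrangement of an allylic sulfonium or ammonium ylide.

From these structures one would expect the ester group to spread the negative charge of C1 and to stabilise the reactant, which should raise the barrier. The forecaster reasoned that the pentafluoroethyl group on C3 would pull electron density from the alkene and make C9 a better acceptor for C1. That effect should lower the barrier. The forecaster judged the constraint of the cyclic arrangement to be mild since the chain is flexible. The forecaster thought a charge-separated ylide a high-energy species. The forecaster argued that the product would neutralise both charges and would trade a weak sulfur-carbon bond for a strong carbon-carbon bond. The lost delocalisation at the ester was expected to cost something, but the net change should still favour the product.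

How high does the saddle point lie? What follows is electronic energy at ωB97M-V/def2-TZVP on geometries from B3LYP-D3(BJ)/def2-SVP in the gas phase, with each barrier counted from the reactant at its lowest located minimum, wherever nothing else is named. The calculation finds a 15.2 kcal/mol barrier at ωB97M-V/def2-TZVP//B3LYP-D3(BJ)/def2-SVP in the gas phase, in electronic energy, above the reactant at its lowest located minimum. The blind forecast of 19.0 kcal/mol for the barrier in electronic energy above the reactant at its lowest located minimum at ωB97M-V/def2-TZVP//B3LYP-D3(BJ)/def2-SVP in the gas phase proved 3.8 kcal/mol too high.

The kind of energy can now be varied step by step. Zero-point energy brings a 14.4 kcal/mol barrier at ωB97M-V/def2-TZVP//B3LYP-D3(BJ)/def2-SVP in the gas phase, in electronic energy with zero-point energy, above the reactant at its lowest located minimum. Enthalpy gives a 14.2 kcal/mol barrier at ωB97M-V/def2-TZVP//B3LYP-D3(BJ)/def2-SVP in the gas phase, in enthalpy, above the reactant at its lowest located minimum. The free energy of activation is the difference in free energy between the saddle point and the reactant, the quantity on which a rate constant depends. Its first form is a 14.4 kcal/mol barrier at ωB97M-V/def2-TZVP//B3LYP-D3(BJ)/def2-SVP in the gas phase, in free energy (harmonic, 1 atm), above the reactant at its lowest located minimum. A new treatment of low modes and a new standard state yield a 14.4 kcal/mol barrier at ωB97M-V/def2-TZVP//B3LYP-D3(BJ)/def2-SVP in the gas phase, in free energy (low modes after Grimme, 1 M), above the reactant at its lowest located minimum.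

The electronic method is the next thing to vary. On the geometries optimised at B3LYP-D3(BJ)/def2-SVP, the saddle point's and those of the minima on both sides, the barrier in electronic energy above the reactant at its lowest located minimum in the gas phase comes to 7.1 kcal/mol at B3LYP-D3(BJ)/def2-SVP, 11.7 kcal/mol at M06-2X/6-31G(d), 13.9 kcal/mol at M06-2X/def2-TZVP, 9.5 kcal/mol at PBE0-D3(BJ)/def2-SVP and 15.2 kcal/mol at ωB97M-V/def2-TZVP. Set against B3LYP-D3(BJ)/def2-SVP, M06-2X/def2-TZVP//B3LYP-D3(BJ)/def2-SVP raises the barrier, counted from the reactant at its lowest located minimum, by 6.8 kcal/mol; both barriers are in electronic energy in the gas phase.

A continuum medium comes last. Going from the gas phase to the SMD (solvation model based on density) continuum model of acetonitrile at B3LYP-D3(BJ)/def2-SVP, in electronic energy, moves the barrier, counted from the reactant at its lowest located minimum, by 0.4 kcal/mol: the two values count as about the same.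

The path ends with a -33.1 kcal/mol reaction energy at ωB97M-V/def2-TZVP//B3LYP-D3(BJ)/def2-SVP in the gas phase, in electronic energy, between the minima at the two ends of the path. The step also has a -34.9 kcal/mol reaction energy at ωB97M-V/def2-TZVP//B3LYP-D3(BJ)/def2-SVP in the gas phase, in electronic energy, between the reactant and the product, each at its lowest located minimum. The blind forecast of -40.0 kcal/mol for the reaction energy in electronic energy between the reactant and the product, each at its lowest located minimum at ωB97M-V/def2-TZVP//B3LYP-D3(BJ)/def2-SVP in the gas phase proved 5.1 kcal/mol too low.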